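`C[N:2]([SiH3:6])[C:3](OCc1ccccc1)=[O:9]`

I begin with what sits where. N2 carries a methyl group and a silyl group, and it is bonded to C3. C3 carries a doubly bonded O9 and a benzyloxy group. Si6 carries three hydrogens and is bonded to N2. So N2 and O9 are both joined to C3. I write the step down: `C[N:2]([SiH3:6])[C:3](OCc1ccccc1)=[O:9]>>C/[N:2]=[C:3](\OCc1ccccc1)[O:9][SiH3:6]`. As drawn, from left to right, this step is a 1,3-shift of a silyl group from nitrogen to oxygen.

I read the changes off the drawing. Si6-O9 forms. Si6-N2 breaks. N2-C3 rises to a double bond. C3-O9 drops to a single bond. The methyl group stays on N2, and the benzyloxy group stays on C3.

What should happen at Si6? The forecaster reasoned that both changes would run through one cyclic transition state. The forecaster pictured Si6 bridging N2 and O9 in one smooth stage with no intermediate. The forecaster thought silicon could accept a fifth ligand before letting go of the first, so Si6-O9 should change before Si6-N2. The forecaster judged that the main cost would be the cyclic geometry and a partial loss of conjugation at the midpoint. The forecaster guessed the height of the barrier from those costs. The transition state should lie near the middle of the path.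

Now I commit to the path and walk it from the reactant end. I need a yardstick for energies. Barriers are counted from the minimum at the reactant end of the path; unless something else is named they are given in electronic energy, in the gas phase, at B3LYP-D3(BJ)/def2-SVP. I need one for bonds too. The bond orders are of Wiberg's kind, in the IAO basis.

I put my eye on Si6 and its two neighbours O9 and N2: 3% into the stretch of the path in which the bonds change, the electronic energy at B3LYP-D3(BJ)/def2-SVP in the gas phase stands at 3.2 kcal/mol above the minimum at the reactant end of the path; Si6-O9 is 2.49 Å long (bond order 0.09), Si6-N2 is 1.80 Å long (0.78).

How high is the top? The climb comes out as a barrier in electronic energy above the minimum at the reactant end of the path at B3LYP-D3(BJ)/def2-SVP in the gas phase that comes to 19.7 kcal/mol. Beside it stands a barrier in electronic energy above the minimum at the reactant end of the path at ωB97M-V/def2-TZVP//B3LYP-D3(BJ)/def2-SVP in the gas phase that comes to 17.4 kcal/mol. The blind forecast of 22.0 kcal/mol for the barrier in electronic energy above the minimum at the reactant end of the path at B3LYP-D3(BJ)/def2-SVP in the gas phase lies 2.3 kcal/mol over the calculated value.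

Where does the transition state lie? The transition state lies at 52% of the stretch of the path in which the bonds change. The blind forecast that the transition state would be central holds: judged by how far the bond changes have come, the transition state is central.

Do Si6-O9 and Si6-N2 change together or one after the other? Si6-O9 reaches half of its change at 45% of the stretch of the path in which the bonds change, and Si6-N2 reaches half of its change at 53% of that stretch. The blind forecast that Si6-O9 would change before Si6-N2 along the path has the numbers leaning in its favour: they put Si6-O9 ahead, though not by enough on every measure for a firm call.

On the shape of the profile, the forecast that the path would run in one stage holds: the path runs in one stage.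

I go on along the path and return to Si6, O9 and N2: 74% into the stretch of the path in which the bonds change, the electronic energy at B3LYP-D3(BJ)/def2-SVP in the gas phase stands at 17.2 kcal/mol above the minimum at the reactant end of the path; Si6-O9 is 1.80 Å long (bond order 0.61), Si6-N2 is 2.25 Å long (0.26).

The point at 74% of that stretch is not the path's end: its energy stands 4.0 kcal/mol above the minimum at the product end of the path. The step has a reaction energy in electronic energy between the minima at the two ends of the path at B3LYP-D3(BJ)/def2-SVP in the gas phase that comes to 13.2 kcal/mol.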